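We begin with the groups on the triple bond of `C[C:1]#[C:5]COC(C)=O`: C1 carries a methyl group, and C5 carries a methylene that links it to the ester group. The other molecule on the board, `[CH2:8]=[N+:7]=[N-:2]`, has a bare methylene end at C8 and a terminal nitrogen at N2, and N7 is bonded to both. Let us write the whole step out: `[CH2:8]=[N+:7]=[N-:2].CC(=O)OC[C:5]#[C:1]C>>CC(=O)OC[C:5]1=[C:1](C)[N:2]=[N:7][CH2:8]1`. We read two new bonds off the right-hand side, C8-C5 and N2-C1. C8-N7 drops to a single bond, and C5-C1 is drawn triple on the left and double on the right. The product has a ring of five atoms.

The step drawn here, read from left to right, is a 1,3-dipolar cycloaddition of a diazo compound to an alkyne.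

From these structures one would expect both groups on the triple bond to act essentially as alkyl substituents. The forecaster reasoned that the methylene would insulate the ester group and allow only a mild inductive pull. The forecaster judged that the alkyne would be neither strongly activated nor strongly polarized. The forecaster thought that an internal alkyne would react less readily than a terminal one. It reasoned that the barrier would sit above that of a bare alkyne. For the overall energy, the forecaster argued that the new sigma bonds and the relief of the cumulated diazo system would make the reaction energy strongly negative.

Now we need a convention for the energies: unless something else is named, an energy here is an electronic energy at ωB97M-V/def2-TZVP on geometries from B3LYP-D3(BJ)/def2-SVP in the gas phase and a barrier is counted from the separated molecules. On that footing the calculation gives a barrier of 17.0 kcal/mol at ωB97M-V/def2-TZVP//B3LYP-D3(BJ)/def2-SVP in the gas phase, in electronic energy, above the separated molecules. On the height of this saddle point, the blind forecast of 19.5 kcal/mol for the barrier in electronic energy above the separated molecules at ωB97M-V/def2-TZVP//B3LYP-D3(BJ)/def2-SVP in the gas phase proved 2.5 kcal/mol too high.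

Let us walk along the kinds of energy, one at a time. With the vibrational ground state in the count we reach a barrier of 18.6 kcal/mol at ωB97M-V/def2-TZVP//B3LYP-D3(BJ)/def2-SVP in the gas phase, in electronic energy with zero-point energy, above the separated molecules. Enthalpy is next on the board, with a barrier of 17.8 kcal/mol at ωB97M-V/def2-TZVP//B3LYP-D3(BJ)/def2-SVP in the gas phase, in enthalpy, above the separated molecules. The free energy of activation is the free-energy difference between the saddle point and the starting molecules, the quantity to which a rate constant answers. Our first entry of that kind is a barrier of 31.1 kcal/mol at ωB97M-V/def2-TZVP//B3LYP-D3(BJ)/def2-SVP in the gas phase, in free energy (harmonic, 1 atm), above the separated molecules. Treating the low modes after Grimme, we write down a barrier of 30.8 kcal/mol at ωB97M-V/def2-TZVP//B3LYP-D3(BJ)/def2-SVP in the gas phase, in free energy (low modes after Grimme, 1 atm), above the separated molecules. Changing the standard state, we now have a barrier of 29.2 kcal/mol at ωB97M-V/def2-TZVP//B3LYP-D3(BJ)/def2-SVP in the gas phase, in free energy (harmonic, 1 M), above the separated molecules. Both changes at once leave us with a barrier of 28.9 kcal/mol at ωB97M-V/def2-TZVP//B3LYP-D3(BJ)/def2-SVP in the gas phase, in free energy (low modes after Grimme, 1 M), above the separated molecules.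

Now for the starting point of the count. The reactant end of the path is a minimum of its own, where the two molecules lie together. Counting from there, we find a barrier of 22.1 kcal/mol at ωB97M-V/def2-TZVP//B3LYP-D3(BJ)/def2-SVP in the gas phase, in electronic energy, above the complex of the two partners. Staying with that zero, the free-energy column reads a barrier of 24.7 kcal/mol at ωB97M-V/def2-TZVP//B3LYP-D3(BJ)/def2-SVP in the gas phase, in free energy (harmonic, 1 M), above the complex of the two partners.

Where does the step lead? The path ends with a -52.8 kcal/mol reaction energy at ωB97M-V/def2-TZVP//B3LYP-D3(BJ)/def2-SVP in the gas phase, in electronic energy, between the minima at the two ends of the path. The relaxed molecules have a -58.2 kcal/mol reaction energy at ωB97M-V/def2-TZVP//B3LYP-D3(BJ)/def2-SVP in the gas phase, in electronic energy, between the separate, relaxed molecules of the two sides. The blind forecast of -50.0 kcal/mol for the reaction energy in electronic energy between the separate, relaxed molecules of the two sides at ωB97M-V/def2-TZVP//B3LYP-D3(BJ)/def2-SVP in the gas phase proved 8.2 kcal/mol too high.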